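The groups at the reacting atoms can be read straight off the drawing: `C[C:4](=[S:3])[O:1][c:6]1ccc(-c2ncco2)cc1>>C[C:4]([S:3][c:6]1ccc(-c2ncco2)cc1)=[O:1]`. The step drawn here, read from left to right, is a 1,3 shift of an aryl group from oxygen to sulfur in O-aryl thiono compounds.

C4 is the carbon of a carbon-sulfur double bond, and it carries three partners: a methyl group, S3 and O1. S3 is a terminal atom, bonded to C4 alone. O1 is the bridge between C4 and the benzene ring, bonded to C4 on one side and to the ring carbon C6 on the other. The two ring neighbours of C6 each bear a hydrogen. The benzene ring has one other substituent, para to the carbon that bears the oxygen: an oxazole ring, attached through the carbon that lies between its nitrogen and its oxygen. This oxazole is a five-membered ring, and its two remaining carbons each bear a hydrogen.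

Across the step, C6-S3 forms and C6-O1 breaks, so the ring carbon C6 trades its oxygen neighbour for a sulfur neighbour. In the same step, O1-C4 rises to a double bond and C4-S3 drops to a single bond. What is new in the product `C[C:4](=[O:1])[S:3][c:6]1ccc(-c2ncco2)cc1` is a sulfur bridge and a carbonyl group: S3 links C4 to C6, and O1 is the terminal atom, bonded to C4 alone.

On geometries from B3LYP-D3(BJ)/def2-SVP throughout: electronic energies in the gas phase, with barriers from the reactant at its lowest located minimum. From B3LYP-D3(BJ)/def2-SVP to ωB97M-V/def2-TZVP this step's barrier goes from 40.9 kcal/mol to 42.8 kcal/mol: by +1.9 kcal/mol. That move has a median of +1.6 kcal/mol in its class (253 steps computed alike) and runs from +1.0 kcal/mol to +2.2 kcal/mol in eight of ten: this step lies inside that span. What to allow for on a next step of this class computed alike: 0.6 kcal/mol around the barrier at B3LYP-D3(BJ)/def2-SVP with the class's median added, as in eight of ten or more of these steps. Left as it stands, this step's 40.9 kcal/mol at B3LYP-D3(BJ)/def2-SVP lies 1.9 kcal/mol from its barrier at ωB97M-V/def2-TZVP; adding the median gives 42.5 kcal/mol and leaves 0.3 kcal/mol: within the allowance. The 253 steps counted do not include this step.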